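Put yourselves in the forecaster's seat. It could see the two structures and the list of bonds that change, and it had to commit on a barrier, on a length and on the look of the transition state. It could see no number from the calculation. This is the step: `CC(C)O[C@@H:2]1[C:5](C)=[CH:3][C:1]1=O>>CC(C)O/[CH:2]=[C:5](\C)[CH:3]=[C:1]=O`. The step drawn here, read from left to right, is an electrocyclic ring opening of a cyclobutenone to a vinylketene.

What can you read off the drawing? On the left stands a four-membered ring. Its atoms, taken in turn, are C1, C2, C5 and C3. C1 carries the carbonyl oxygen, C2 is the saturated carbon with the isopropoxy group, C5 bears a methyl group, and C5 and C3 share the ring double bond. On the right the ring is gone. C1-C2 breaks, C1-C3 rises to a double bond, C5-C2 rises to a double bond, and C3-C5 drops to a single bond. C1 ends up as the central carbon of the ketene, between C3 and the oxygen.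

How would somebody get from this drawing to a barrier? The forecaster reasoned that the price would be paid in stretching a carbon-carbon sigma bond and reorganizing the pi system. It reasoned that the isopropoxy group on C2 should rotate outward, and that this rotation should lower the barrier. The methyl group on C5 was thought to stabilize the growing conjugated system. The carbonyl at C1 should make the ring bond more willing to break. All of this should lead to one committed figure for the barrier. The forecaster expected C1-C2 to be clearly stretched at the transition state and settled on one length for it. The forecaster pictured the pi reorganization as partly done while the sigma bond would be only partly broken, and it judged that the transition state should be central.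

Now the calculation takes over, and you need its convention: barriers are counted from the reactant at its lowest located minimum; unless something else is named they are given in electronic energy, in the gas phase, at PBE0-D3(BJ)/def2-SVP//B3LYP-D3(BJ)/def2-SVP. What does a surrounding medium do to the climb? Two continuum models of each of two media come next, four results in all. Take the first medium. Going from the gas phase to a conductor-like polarizable continuum model of toluene at B3LYP-D3(BJ)/def2-SVP, in electronic energy, moves the barrier, counted from the reactant at its lowest located minimum, by 0.7 kcal/mol, which counts as about the same. With the other model of that medium, going from the gas phase to the SMD (solvation model based on density) continuum model of toluene at B3LYP-D3(BJ)/def2-SVP, in electronic energy, raises the barrier, counted from the reactant at its lowest located minimum, by 1.1 kcal/mol. Now the second medium. Going from the gas phase to a conductor-like polarizable continuum model of acetonitrile at B3LYP-D3(BJ)/def2-SVP, in electronic energy, raises the barrier, counted from the reactant at its lowest located minimum, by 1.3 kcal/mol. With its other model, going from the gas phase to the SMD (solvation model based on density) continuum model of acetonitrile at B3LYP-D3(BJ)/def2-SVP, in electronic energy, raises the barrier, counted from the reactant at its lowest located minimum, by 1.6 kcal/mol.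

Leave the continuum aside and keep the structures. What do the different methods say for them? With the saddle point and the minima on both sides kept as optimised at B3LYP-D3(BJ)/def2-SVP, the barrier in electronic energy above the reactant at its lowest located minimum in the gas phase comes to 21.6 kcal/mol at B3LYP-D3(BJ)/def2-SVP, 23.9 kcal/mol at M06-2X/6-311+G(d,p), 25.3 kcal/mol at ωB97X-D/6-311+G(d,p), 26.1 kcal/mol at ωB97X-D/def2-SVP and 23.9 kcal/mol at PBE0-D3(BJ)/def2-SVP. The blind forecast of 24.0 kcal/mol for the barrier in electronic energy above the reactant at its lowest located minimum at PBE0-D3(BJ)/def2-SVP//B3LYP-D3(BJ)/def2-SVP in the gas phase came out 0.1 kcal/mol too high, which counts as a hit.

What of the balance between the two sides? The calculation has a 0.9 kcal/mol reaction energy in electronic energy between the separate, relaxed molecules of the two sides at PBE0-D3(BJ)/def2-SVP//B3LYP-D3(BJ)/def2-SVP in the gas phase.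

Turn now to the saddle point itself. It has a single imaginary frequency of 565i cm-1, and the path has a single stage. Follow the breaking bond along that path: you begin with C1-C2 measuring 1.58 Å at the reactant end of the path and arrive at C1-C2 measuring 2.08 Å at the transition state. The forecast of 2.12 Å for C1-C2 came out 0.04 Å too long, which counts as a hit.

For the next stretch you need two terms: by bond order is meant the Wiberg bond order in the IAO basis, by charge the IAO charge, at B3LYP-D3(BJ)/def2-SVP. Take the bond that breaks once again. The optimised structure has a bond order of 0.41 for C1-C2 at the transition state, and C1-C2 has made 57% of its change in bond order. The other three bonds show a bond order of 1.37 for C1-C3, a bond order of 1.29 for C5-C2 and a bond order of 1.36 for C3-C5.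

Where do the charges stand? Compare each atom with itself along the path. You find a charge of 0.35 e on C1 at the reactant end of the path beside a charge of 0.35 e on C1 at the transition state. For the other end of the breaking bond, you find a charge of 0.04 e on C2 at the reactant end of the path beside a charge of -0.02 e on C2 at the transition state.

And the look of the transition state? The blind forecast that the transition state would be central holds: the saddle point is central.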